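In `COC(OC)/C(C)=[C:3]1/[CH2:2][C:9](=O)[O:1]1>>COC(OC)C(C)=[C:3]=[O:1].O=[C:9]=[CH2:2]`, C2-C3 breaks and C9-O1 breaks, and no bond forms between atoms that start apart. The reactant is a cyclic ester with a four-membered ring of three carbons and one oxygen. In that ring, O1 links the carbonyl carbon C9 to C3, and the methylene carbon C2 stands between C3 and C9. C9 bears the carbonyl oxygen, and C2 bears two hydrogens and no other group. C3 bears an exocyclic double bond to an outer carbon, and this outer carbon carries a methyl group and a dimethoxymethyl group, which is a carbon with two methoxy groups and one hydrogen. The ring atoms separate into two fragments, one made of C2 and C9, the other holding C3 and O1. In the fragment of C2 and C9, C2-C9 rises to a double bond, and the result is the parent ketene, with C2 as its methylene end. In the fragment of C3 and O1, O1-C3 rises to a double bond, and C3 becomes the central carbon of a substituted ketene. This reaction's class has a card (a summary in numbers, counted over reactions of one class), which rests on 54 reactions of our own computing; each is, as drawn, a [2+2] cycloreversion of a 4-alkylidene beta-lactone to two ketenes; without exception they start from a beta-lactone with no group at position 3 and an exocyclic double bond at position 4 whose outer carbon bears either one group or methyl and a second group, a 4-isopropylidene beta-lactone with one group at position 3, or a 4-methylene beta-lactone with methyl and a second group at position 3. All energies here are electronic, at ωB97M-V/def2-TZVP//B3LYP-D3(BJ)/def2-SVP in the gas phase, and a barrier is measured from the minimum at the reactant end of the path. Half of the card's barriers lie under 49.7 kcal/mol, half over it; the middle eight tenths reach from 45.1 kcal/mol to 54.1 kcal/mol. As an estimate for a member left out, the median of the others has a mean absolute error of 2.6 kcal/mol; for 52% of the members it lies within two kcal/mol. The other members' median gives this reaction 49.6 kcal/mol. 52.0 kcal/mol is the barrier from this reaction's own calculation. Held against the range that eight in ten of the card's barriers fill, this barrier lies inside it. Estimate and calculation lie 2.4 kcal/mol apart, the estimate too low; on the mean the card errs by 2.6 kcal/mol, so this miss is about as large. At the saddle point, for C2-C3 eight of ten of the card's reactions have 1.61 Å to 1.77 Å, the card estimates 1.65 Å, and the calculation gives 1.66 Å; for C9-O1 eight of ten of the card's reactions have 2.32 Å to 2.46 Å, the card estimates 2.41 Å, and the calculation gives 2.43 Å.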